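Start at the reactant end of the path, with the two molecules exactly as drawn: `CC[N+:8](=[CH2:5])[O-:4].C/[CH:3]=[CH:7]\C1OCCO1>>CC[N:8]1[CH2:5][C@@H:3](C)[C@@H:7](C2OCCO2)[O:4]1`. The step drawn here, read from left to right, is a 1,3-dipolar cycloaddition of a nitrone to an alkene.

In the nitrone `CC[N+:8](=[CH2:5])[O-:4]`, N8 is the central atom. It carries the formal plus charge and the ethyl group, it is double-bonded to the methylene carbon C5 and single-bonded to O4, and O4 carries the formal minus charge. So C5, N8 and O4 make up the reacting chain on this side.

In the alkene `C/[CH:3]=[CH:7]\C1OCCO1`, C3 and C7 share the double bond, and each carries one hydrogen. C3 bears the methyl group and C7 bears the other substituent, a ring. That ring has five atoms, two of them oxygen, and it comes through to the right-hand side as drawn. The methyl group and that ring stand cis across the double bond.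

Now the right-hand side. C5 is bonded to C3 there, and O4 to C7. So two bonds form, C5-C3 and O4-C7, and a ring closes through N8, C5, C3, C7 and O4. In the drawn ring, C5-N8 drops to a single bond and C3-C7 drops to a single bond. N8 and O4 are both neutral on that side. The calculation follows the exo path, with the methyl group as the reference group.

The drawing takes me this far, and the rest comes from the calculation. For the energies, unless the sentence names something else, read every energy as electronic energy at B3LYP-D3(BJ)/def2-SVP in the gas phase and every barrier as measured from the complex of the two partners. For the bonds, by bond order is meant the Wiberg bond order in the IAO basis, by charge the IAO charge.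

Where does the transition state lie? The transition state comes at 46% of the stretch of the path in which the bonds change. Now the atoms C5, C3, O4 and C7: 46% of the way along the stretch of the path in which the bonds change, the electronic energy at B3LYP-D3(BJ)/def2-SVP in the gas phase lies 14.9 kcal/mol above the complex of the two partners; C5-C3 measures 2.12 Å (bond order 0.41), O4-C7 measures 2.21 Å (0.31).

How high is the barrier? In the calculation the step has a barrier of 14.9 kcal/mol at B3LYP-D3(BJ)/def2-SVP in the gas phase, in electronic energy, above the complex of the two partners. Next to it stands a barrier of 18.1 kcal/mol at ωB97M-V/def2-TZVP//B3LYP-D3(BJ)/def2-SVP in the gas phase, in electronic energy, above the complex of the two partners.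

How far have the bond changes come at the transition state? Judged by how far the bond changes have come at the transition state, 38% on average (under 40% early, over 60% late), the transition state is early; the per cent of the stretch says where it lies on the way, which is another measure. The path has a single stage.

Then C5-C3 and O4-C7 again: 76% of the way along the stretch of the path in which the bonds change, the electronic energy at B3LYP-D3(BJ)/def2-SVP in the gas phase lies 0.6 kcal/mol above the complex of the two partners; C5-C3 measures 1.70 Å (bond order 0.85), O4-C7 measures 1.92 Å (0.65).

The path goes on beyond the point at 76% of that stretch: the energy there is still 24.7 kcal/mol above the minimum at the product end of the path. The step has a reaction energy of -24.1 kcal/mol at B3LYP-D3(BJ)/def2-SVP in the gas phase, in electronic energy, between the minima at the two ends of the path.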